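`CO[C@@:1]1(C)[CH2:4][CH:7]=[N:8]1`

C4-C1 has to break on the way through `CO[C@@:1]1(C)[CH2:4][CH:7]=[N:8]1>>CO/[C:1](C)=[N:8]\[CH:7]=[CH2:4]`. C7-N8 drops to a single bond. C4-C7 rises to a double bond, and N8-C1 rises to a double bond. The drawn reactant holds a four-membered ring. C1 carries a methoxy group and a methyl group, and both are still on C1 in the open chain, where N8 stays bonded to C1 and C7. As drawn, from left to right, this step is a four-electron ring opening of a 1-azetine.

So what do I actually mean when I write down the barrier of this one saddle point? How high is it, and which number do I quote? What happens to that number when the kind of energy changes, and what happens when the level changes with the geometries kept? Where does the step end?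

Convention first, for everything below: what follows is electronic energy at ωB97M-V/def2-TZVP on geometries from B3LYP-D3(BJ)/def2-SVP in the gas phase wherever nothing else is named, with each barrier counted from the reactant at its lowest located minimum. Starting from the bare electronic energy, the ring opening has a barrier in electronic energy above the reactant at its lowest located minimum at ωB97M-V/def2-TZVP//B3LYP-D3(BJ)/def2-SVP in the gas phase that comes to 35.0 kcal/mol.

Now walk through the kinds of energy for that same saddle point. The first stop is a barrier in electronic energy with zero-point energy above the reactant at its lowest located minimum at ωB97M-V/def2-TZVP//B3LYP-D3(BJ)/def2-SVP in the gas phase that comes to 33.3 kcal/mol. The next stop is a barrier in enthalpy above the reactant at its lowest located minimum at ωB97M-V/def2-TZVP//B3LYP-D3(BJ)/def2-SVP in the gas phase that comes to 33.3 kcal/mol. Then comes a barrier in free energy (harmonic, 1 atm) above the reactant at its lowest located minimum at ωB97M-V/def2-TZVP//B3LYP-D3(BJ)/def2-SVP in the gas phase that comes to 33.2 kcal/mol. The treatment of low modes after Grimme places each vibration's entropy between that of a harmonic oscillator and that of a free rotor, closer to the rotor the softer the vibration, while zero-point energy and enthalpy stay harmonic. That treatment gives a barrier in free energy (low modes after Grimme, 1 atm) above the reactant at its lowest located minimum at ωB97M-V/def2-TZVP//B3LYP-D3(BJ)/def2-SVP in the gas phase that comes to 33.2 kcal/mol. The standard state is the last switch, and here the ring opening has a barrier in free energy (harmonic, 1 M) above the reactant at its lowest located minimum at ωB97M-V/def2-TZVP//B3LYP-D3(BJ)/def2-SVP in the gas phase that comes to 33.2 kcal/mol. Its partner on the other treatment of low modes is a barrier in free energy (low modes after Grimme, 1 M) above the reactant at its lowest located minimum at ωB97M-V/def2-TZVP//B3LYP-D3(BJ)/def2-SVP in the gas phase that comes to 33.2 kcal/mol. A note on the geometry's own level, for comparison later: going from electronic energy to free energy (harmonic, 1 M) at B3LYP-D3(BJ)/def2-SVP in the gas phase lowers the barrier, counted from the reactant at its lowest located minimum, by 1.8 kcal/mol.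

Next, the level of theory, on the same structures. On the geometries optimised at B3LYP-D3(BJ)/def2-SVP, the saddle point's and those of the minima on both sides, the barrier in electronic energy above the reactant at its lowest located minimum in the gas phase comes to 30.7 kcal/mol at B3LYP-D3(BJ)/def2-SVP, 32.4 kcal/mol at B3LYP/6-31G(d), 36.6 kcal/mol at M06-2X/6-31G(d), 35.9 kcal/mol at ωB97X-D/6-311+G(d,p) and 35.0 kcal/mol at ωB97M-V/def2-TZVP. Each one still needs placing against the geometry's own level. One at a time, set against B3LYP-D3(BJ)/def2-SVP, B3LYP/6-31G(d)//B3LYP-D3(BJ)/def2-SVP raises the barrier, counted from the reactant at its lowest located minimum, by 1.7 kcal/mol, both in electronic energy in the gas phase. In the same way, set against B3LYP-D3(BJ)/def2-SVP, M06-2X/6-31G(d)//B3LYP-D3(BJ)/def2-SVP raises the barrier, counted from the reactant at its lowest located minimum, by 5.9 kcal/mol, both in electronic energy in the gas phase. And again, set against B3LYP-D3(BJ)/def2-SVP, ωB97X-D/6-311+G(d,p)//B3LYP-D3(BJ)/def2-SVP raises the barrier, counted from the reactant at its lowest located minimum, by 5.2 kcal/mol, both in electronic energy in the gas phase.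

Now where the step leads. The ring opening ends with a -14.3 kcal/mol reaction energy in electronic energy between the minima at the two ends of the path at B3LYP-D3(BJ)/def2-SVP in the gas phase. The ring opening also has a -8.3 kcal/mol reaction energy in electronic energy between the minima at the two ends of the path at ωB97M-V/def2-TZVP//B3LYP-D3(BJ)/def2-SVP in the gas phase.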